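How far along its path does the saddle point of this step lie, and does the step go with the others of its class?

Let us begin with what the drawing itself offers, group by group: `C[c:4]1[n:5][n:2](-c2ccccc2)[c:6](=O)[o:7]1>>C[C:4]#[N+:5][N-:2]c1ccccc1.O=[C:6]=[O:7]`. The reactant, `C[c:4]1[n:5][n:2](-c2ccccc2)[c:6](=O)[o:7]1`, is a five-membered ring holding two nitrogens, one oxygen and two carbons. Walk around it atom by atom. C4 carries a methyl group and has N5 and O7 as its ring neighbours. N5 carries no group at all and sits between C4 and N2. N2 carries a phenyl group, and its ring neighbours are N5 and C6. C6 carries an oxygen outside the ring as a carbonyl, so the carbonyl carbon stands directly next to the nitrogen that bears the phenyl group. O7 is the ring oxygen, bonded to C6 and C4.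

As drawn, from left to right, this step is a loss of carbon dioxide from a 1,3,4-oxadiazol-2(3H)-one to a nitrile imine.

Now look at where each ring atom ends up. The two products are `C[C:4]#[N+:5][N-:2]c1ccccc1` and `O=[C:6]=[O:7]`. C4 with its methyl group, N5, and N2 with its phenyl group stay joined in that order as one chain, the nitrile imine. C6, O7 and the carbonyl oxygen make up the carbon dioxide. Two ring bonds have to go for that separation: C4-O7 breaks, and N2-C6 breaks. These two bonds lie on either side of the pair C6 and O7, so the ring opens at two places and that pair leaves with the carbonyl oxygen. No new pair of atoms is joined: every bond in the products links atoms already bonded in the reactant. Within the carbon dioxide, C6-O7 rises to a double bond, and C6 ends with a double bond to each of its two oxygens. In the chain, C4-N5 is drawn as a triple bond, with the methyl group still on C4. The chain also bears formal charges as drawn, positive on N5 and negative on N2, and the phenyl group stays on N2.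

Counted from the minimum at the reactant end of the path, the energies are electronic, at B3LYP-D3(BJ)/def2-SVP in the gas phase; how far a bond has come is measured by the share made of its change in Wiberg bond order from end to end of the path. This step's barrier is 54.3 kcal/mol and its reaction energy +38.3 kcal/mol. The saddle point has C4-O7 at 2.30 Å (bond order 0.15) and N2-C6 at 1.76 Å (bond order 0.53).

On the mean the two breaking bonds have come 70% of their way at the saddle point; the 44 steps of its class computed alike show a median of 70%, eight of ten between 68% and 70%: this step lies at the upper edge of that span, within a point of its end. Up to a reaction energy of +37.1 kcal/mol, their median, these steps make up the less uphill half, with saddle points at a median of 70%; the other half at 70%: within a point of each other: in this class the two halves do not part; this step is of the more uphill half. Beside two other classes computed alike, from the most downhill on, each with its median reaction energy and the median of how far the bonds have come at its saddle points: a 1,3-dipolar cycloaddition of a nitrile imine to an alkene, 279 steps: -56.1 kcal/mol, 23%; a Chapman rearrangement, 111 steps: -18.7 kcal/mol, 46%; this step's class, 44 steps: +37.1 kcal/mol, 70%. Of every 100 steps of this step's class 98 have the bond in C4-O7's place further along at the saddle point, 0 the one in N2-C6's place, and in 2 the two are level or no call can be made; in this step C4-O7 is the further along. On a next step of this step's class allow for 2 points to either side of the class's median: eight of ten or more of its steps lie within that.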